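I read the drawing first. `COc1ccccc1[C:9](=[O:2])[Si:6](C)(C)C>>COc1ccccc1[C:9][O:2][Si:6](C)(C)C`. On the left, C9 carries three partners: O2 by a double bond, Si6, and a benzene ring. Si6 bears three methyl groups. A methoxy group sits on the ring carbon next to the one that bears C9. On the right, Si6 sits on O2. C9 keeps only two neighbours, the ring and O2. That settles the bond changes. Si6-O2 forms. Si6-C9 breaks. C9-O2 drops to a single bond. One bond forms and one bond breaks. The step drawn here, read from left to right, is a 1,2-shift of silicon from carbon to oxygen in an acylsilane.

What would one expect from the structures alone? The forecaster reasoned that losing the carbonyl pi bond would be the main cost. It reasoned that a silicon-oxygen bond stronger than the silicon-carbon bond would pay back part of that cost. The forecaster thought the siloxy oxygen and the ring would both steady the carbene at C9. It still judged the step to be uphill. The forecaster expected silicon to bridge the two atoms with ease. The forecaster argued that the saddle point should look like the product and sit a short way above it.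

I commit to the question now. How high is the saddle point? I need a convention before I can answer. Unless something else is named, an energy here is an electronic energy at ωB97M-V/def2-TZVP on geometries from B3LYP-D3(BJ)/def2-SVP in the gas phase, and a barrier is counted from the reactant at its lowest located minimum. The climb comes to a barrier of 31.1 kcal/mol in electronic energy above the reactant at its lowest located minimum at ωB97M-V/def2-TZVP//B3LYP-D3(BJ)/def2-SVP in the gas phase. The blind forecast of 27.0 kcal/mol for the barrier in electronic energy above the reactant at its lowest located minimum at ωB97M-V/def2-TZVP//B3LYP-D3(BJ)/def2-SVP in the gas phase lies 4.1 kcal/mol under the calculated value.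

That is one way to quote the barrier. I keep the saddle point and change what I count, one kind of energy at a time. Zero-point energy comes in first, with a barrier of 30.1 kcal/mol in electronic energy with zero-point energy above the reactant at its lowest located minimum at ωB97M-V/def2-TZVP//B3LYP-D3(BJ)/def2-SVP in the gas phase. Enthalpy is my next stop, and there I find a barrier of 29.8 kcal/mol in enthalpy above the reactant at its lowest located minimum at ωB97M-V/def2-TZVP//B3LYP-D3(BJ)/def2-SVP in the gas phase. The free energy of activation is the free-energy gap between the reactant and the saddle point, the quantity that governs the rate of a step. The harmonic treatment gives a barrier of 30.7 kcal/mol in free energy (harmonic, 1 atm) above the reactant at its lowest located minimum at ωB97M-V/def2-TZVP//B3LYP-D3(BJ)/def2-SVP in the gas phase. The other standard state brings a barrier of 30.7 kcal/mol in free energy (harmonic, 1 M) above the reactant at its lowest located minimum at ωB97M-V/def2-TZVP//B3LYP-D3(BJ)/def2-SVP in the gas phase. Treating the low modes after Grimme, I arrive at a barrier of 30.6 kcal/mol in free energy (low modes after Grimme, 1 atm) above the reactant at its lowest located minimum at ωB97M-V/def2-TZVP//B3LYP-D3(BJ)/def2-SVP in the gas phase. Its partner in the other standard state is a barrier of 30.6 kcal/mol in free energy (low modes after Grimme, 1 M) above the reactant at its lowest located minimum at ωB97M-V/def2-TZVP//B3LYP-D3(BJ)/def2-SVP in the gas phase.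

Now I hold the geometries still and change the level instead. With the saddle point and the minima on both sides kept as optimised at B3LYP-D3(BJ)/def2-SVP, the barrier in electronic energy above the reactant at its lowest located minimum in the gas phase comes to 36.8 kcal/mol at B3LYP-D3(BJ)/def2-SVP, 33.7 kcal/mol at B3LYP/6-31G(d), 36.2 kcal/mol at PBE0-D3(BJ)/def2-SVP, 36.9 kcal/mol at ωB97X-D/def2-SVP and 31.1 kcal/mol at ωB97M-V/def2-TZVP. I take those one at a time against the level of the geometries. Going from B3LYP-D3(BJ)/def2-SVP to B3LYP/6-31G(d)//B3LYP-D3(BJ)/def2-SVP, in electronic energy in the gas phase, lowers the barrier, counted from the reactant at its lowest located minimum, by 3.1 kcal/mol. Going from B3LYP-D3(BJ)/def2-SVP to PBE0-D3(BJ)/def2-SVP//B3LYP-D3(BJ)/def2-SVP, in electronic energy in the gas phase, moves the barrier, counted from the reactant at its lowest located minimum, by 0.6 kcal/mol, which counts as about the same. Going from B3LYP-D3(BJ)/def2-SVP to ωB97X-D/def2-SVP//B3LYP-D3(BJ)/def2-SVP, in electronic energy in the gas phase, moves the barrier, counted from the reactant at its lowest located minimum, by 0.1 kcal/mol, which counts as about the same.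

One question remains: where does the step lead? The path ends with a 24.6 kcal/mol reaction energy in electronic energy between the minima at the two ends of the path at ωB97M-V/def2-TZVP//B3LYP-D3(BJ)/def2-SVP in the gas phase. The separate molecules show a 24.6 kcal/mol reaction energy in electronic energy between the separate, relaxed molecules of the two sides at ωB97M-V/def2-TZVP//B3LYP-D3(BJ)/def2-SVP in the gas phase. The optimising level shows a 30.0 kcal/mol reaction energy in electronic energy between the minima at the two ends of the path at B3LYP-D3(BJ)/def2-SVP in the gas phase. The blind forecast of 16.0 kcal/mol for the reaction energy in electronic energy between the separate, relaxed molecules of the two sides at ωB97M-V/def2-TZVP//B3LYP-D3(BJ)/def2-SVP in the gas phase lies 8.6 kcal/mol under the calculated value.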